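`FC(F)[CH2:6]/[CH:2]=[CH:11]\[CH:5]=[CH:4]/[CH:3]=[CH2:10]>>FC(F)/[CH:6]=[CH:2]/[CH:11]=[CH:5]\[CH:4]=[CH:3]/[CH3:10]`

`Fc1ccc([CH2:6]/[CH:2]=[CH:11]\[CH:5]=[CH:4]/[CH:3]=[CH2:10])cc1>>Fc1ccc(/[CH:6]=[CH:2]/[CH:11]=[CH:5]\[CH:4]=[CH:3]/[CH3:10])cc1`

The two reactions drawn here belong to one class: read from left to right, each is a [1,7]-sigmatropic hydrogen shift.

Only one thing differs between the two structures: the group on C6, a difluoromethyl group (one carbon bearing two fluorines) in the difluoromethyl member, a 4-fluorophenyl group (a benzene ring with fluorine para to the attachment point) in the 4-fluorophenyl member. Everything else in the drawings is the same, labels included. Each reactant: a chain of seven carbons, running C10, C3, C4, C5, C11, C2, C6, with double bonds between C10 and C3, between C4 and C5, and between C11 and C2. C10 is a methylene end; C6 is a saturated carbon holding the group, H6 and one further hydrogen. One bond forms, H6-C10, and one breaks, H6-C6, in both reactions. The rest of the chain swaps bond types: C6-C2, C11-C5 and C4-C3 each rise to a double bond; C2-C11, C5-C4 and C3-C10 each drop to a single bond. Note for later: the changed group sits directly on a reacting atom, the carbon that loses H6. Each product is a triene again, with a methyl end at C10 and the group now on a doubly bonded C6.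

One set of geometries, from B3LYP-D3(BJ)/def2-SVP, serves both levels; electronic energy and the gas phase apply to every barrier here; no lower barrier is named where the two lie within 1.0 kcal/mol; either member's barrier starts from the reactant at its lowest located minimum.

At B3LYP-D3(BJ)/def2-SVP one finds a barrier of 21.8 kcal/mol for the difluoromethyl member and of 18.2 kcal/mol for the 4-fluorophenyl member: the two lie 3.6 kcal/mol apart, and the 4-fluorophenyl member has the lower barrier.

At ωB97M-V/def2-TZVP the calculation gives 28.3 kcal/mol for the difluoromethyl member and 25.2 kcal/mol for the 4-fluorophenyl member, a gap of 3.1 kcal/mol with the 4-fluorophenyl member as the lower.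

The barriers move by +6.5 kcal/mol for the difluoromethyl member and by +7.0 kcal/mol for the 4-fluorophenyl member between B3LYP-D3(BJ)/def2-SVP and ωB97M-V/def2-TZVP; the gap between the two, counted as the 4-fluorophenyl member's barrier less the difluoromethyl member's, changes from -3.6 kcal/mol to -3.1 kcal/mol, by 0.5 kcal/mol.

Across 164 counted pairs of 66 reactions in this class, a single barrier moves by a median of 6.2 kcal/mol, the gap of a pair by a median of 0.5 kcal/mol, signs left aside; eight of ten gaps stay within 0.8 kcal/mol; the order that is called at B3LYP-D3(BJ)/def2-SVP, in 102 pairs, stands at ωB97M-V/def2-TZVP in 79, is turned round in none and is too close to call in 23; this pair is one of those counted.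

For a further pair of this class, the gap at ωB97M-V/def2-TZVP is estimated as the gap at B3LYP-D3(BJ)/def2-SVP, plus or minus 0.8 kcal/mol in eight cases of ten; the barriers themselves move at least twice as far: 6.2 kcal/mol in the median against 0.5 kcal/mol; the 0.8 kcal/mol comes from the spread of the gaps' moves and says nothing of the error of either level.

With 0.5 kcal/mol, the move of this pair's gap lies within the allowance of 0.8 kcal/mol; and the order stands: the lower barrier is the 4-fluorophenyl member's at B3LYP-D3(BJ)/def2-SVP and at ωB97M-V/def2-TZVP.

How often such an estimate holds was counted on some computed cases of the class; for further cases it may hold less often.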